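You have to name the bonds made and broken in this step by their atom labels, and the drawing gives you those labels: `C1C[C:1](=[O+:3][O-:4])C1.CC(=O)C1([SH:9])CC1>>CC(=O)C1([S:9][C:1]2([O:3][OH:4])CCC2)CC1`. As drawn, from left to right, this step is an addition of the S-H bond of a single thiol molecule across a carbonyl oxide, computed in the gas phase. Which bonds are new on the product side? C1-S9 forms, and O4-H9 forms. Which bond is gone? S9-H9 breaks, and H9 passes from S9 to O4. C1-O3 drops to a single bond.

Now the molecules. On the left you have the carbonyl oxide `[O-:4][O+:3]=[C:1]1CCC1`, built on a four-membered carbon ring. C1 belongs to that ring and is double-bonded to O3, which bears the positive formal charge, while O4 at the end of the chain bears the negative one. Its partner is the thiol `CC(=O)C1([SH:9])CC1`, built on a three-membered carbon ring. One carbon of that ring carries both the thiol group and an acetyl group. What do you find on the right? A single molecule, `CC(=O)C1([S:9][C:1]2([O:3][OH:4])CCC2)CC1`, without formal charges. C1 carries S9 and O3 beside its two ring neighbours. S9 bridges C1 and the ring carbon bearing the acetyl group. O4 is bonded to O3 and the former H9, and this makes a hydroperoxide group.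

By reaction energy is meant the difference between the separate, relaxed molecules of the two sides; electronic energies in the gas phase are used throughout; the geometries come from B3LYP-D3(BJ)/def2-SVP and stay the same at both levels. For this step the calculation gives a reaction energy of -52.2 kcal/mol at M06-2X/def2-TZVP and of -51.3 kcal/mol at ωB97M-V/def2-TZVP, a shift of +0.9 kcal/mol. Over 92 counted steps of this class, the shift has a median of +0.9 kcal/mol, eight of ten from +0.7 kcal/mol to +1.2 kcal/mol; among those counted, this step lies inside that span. As to a further step of the class, add 0.9 kcal/mol to the value at M06-2X/def2-TZVP, and the result estimates that step's reaction energy at ωB97M-V/def2-TZVP, with a margin of 0.3 kcal/mol (how far that span reaches from its median); the margin tells how well the one level can stand in for the other in this class, not how accurate either is. On this step -52.2 kcal/mol plus 0.9 kcal/mol gives -51.3 kcal/mol, which is the value computed at ωB97M-V/def2-TZVP to the tenth; the rule aside, 0.9 kcal/mol separates the value at M06-2X/def2-TZVP from the value at ωB97M-V/def2-TZVP.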